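The bonds to make and break come straight from the drawing: `COC(=O)[c:6]1c(=O)o[cH:3][cH:8][cH:1]1.CO/[CH:2]=[CH:5]/C>>COC(=O)[C@:6]12C(=O)O[C@H:3]([CH:8]=[CH:1]1)[C@@H:2](OC)[C@@H:5]2C`. As drawn, from left to right, this step is a Diels-Alder reaction of a 2-pyrone with an alkene. Two bonds have to be made: C6-C5 forms and C3-C2 forms, and each one joins the pyrone to the alkene. In the pyrone, a six-membered ring of five carbons and one oxygen, a lactone carbonyl is part of the ring. Written with localised double bonds, that ring has one at C6-C1 and one at C8-C3. C6-C1 drops to a single bond, and so does C8-C3. C1-C8 rises to a double bond. On the other partner, an open-chain alkene drawn trans, C5-C2 drops to a single bond. C6 carries the methyl ester group and has no hydrogen, so it ends up as a quaternary carbon. C3 is the ring carbon joined to the ring oxygen, and it carries one hydrogen. C2 carries the methoxy group and C5 the methyl group, so the methoxy-bearing carbon ends up bonded to C3 and the methyl-bearing carbon to C6. The right side is one molecule, a bridged bicyclic lactone with C6 and C3 as its bridgeheads. Three bridges link them: C1 and C8; C5 and C2; and the lactone carbonyl carbon with the ring oxygen. C6, C3, C2 and C5 are all drawn as defined stereocentres in the product. In this class two molecules become one; a single level serves throughout, B3LYP-D3(BJ)/def2-SVP in the gas phase, for geometries and harmonic frequencies too; both reaction energies are taken between the separate, relaxed molecules of the two sides, the reactant side's energy being taken off the product side's; free energies are for ideal gases at 298.15 K, each species at 1 atm. This step has an electronic reaction energy of -21.8 kcal/mol; in free energy it stands at -3.7 kcal/mol: a correction of +18.1 kcal/mol. +15.3 kcal/mol is the entropy term by itself: two freely moving molecules have become one, which trades translation and rotation for vibration; zero-point energy and thermal enthalpy make up the other +2.8 kcal/mol of the correction. For the 22,021 computed steps of whatever class in which two molecules become one, the largest with 28 non-hydrogen atoms, +18.1 kcal/mol is the median correction, and from +16.1 kcal/mol to +19.7 kcal/mol lie four in five; so a step of no known class is estimated by its electronic reaction energy plus 18.1 kcal/mol, with 2.0 kcal/mol as the margin. The margin is too narrow for some kinds of joining, though, whose correction is only about 15 kcal/mol. In this class by itself 317 steps are counted: a median correction of +18.8 kcal/mol, with four in five from +18.1 kcal/mol to +19.5 kcal/mol; this step lies at the lower end of that range. With the class known, add 18.8 kcal/mol to a further step's electronic reaction energy to get the one in free energy, with a margin of 0.7 kcal/mol (how far that range reaches from its median); it is the correction's spread that the margin measures: how accurate the reaction energy is at this level is another matter. For this step the coarser estimate, -3.7 kcal/mol, meets the computed value to the tenth. Worked with the class's median, -21.8 kcal/mol plus 18.8 kcal/mol comes to -3.0 kcal/mol, 0.7 kcal/mol from the computed -3.7 kcal/mol, inside the class's margin of 0.7 kcal/mol; the nearer estimate is the coarser one. On the same geometries the more reliable ωB97M-V/def2-TZVP gives this step an electronic reaction energy of -28.8 kcal/mol.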